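On the one side stands `c1ccc([C:5]#[N+:1][S-:3])cc1`, a chain of three heavy atoms. C5 carries the phenyl group and is joined to N1, and N1 is joined to the terminal S3, which carries no substituent. N1 bears a formal positive charge and S3 a formal negative one. On the other side stands `CC[C:2](C)=[CH2:6]`, whose double bond joins C2 to C6. C2 bears a methyl group and an ethyl group, and C6 is a methylene end with two hydrogens.

The two ends of the first molecule can meet the two ends of the double bond in two ways. Either way a five-membered ring results, with the nitrogen and the sulfur side by side in it. One way is drawn as `c1ccc([C:5]#[N+:1][S-:3])cc1.CC[C:2](C)=[CH2:6]>>CC[C@@:2]1(C)[S:3][N:1]=[C:5](c2ccccc2)[CH2:6]1`. There C5-C6 forms and S3-C2 forms. The product `CC[C@]1(C)CC(c2ccccc2)=NS1` has the carbon with the two alkyl groups bonded to sulfur, and this path goes by the name substituted carbon at sulfur. The other way is drawn as `c1ccc([C:5]#[N+:1][S-:3])cc1.CC[C:2](C)=[CH2:6]>>CC[C@:2]1(C)[C:5](c2ccccc2)=[N:1][S:3][CH2:6]1`. There C5-C2 forms and S3-C6 forms. The product `CC[C@@:2]1(C)[CH2:6][S:3][N:1]=[C:5]1c1ccccc1` has that same carbon bonded to C5, and this path goes by the name substituted carbon at carbon. On both paths C2-C6 drops to a single bond and N1-C5 drops from a triple to a double bond.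

The forecaster reasoned that C5 would be the electrophilic end of the first molecule and S3 its nucleophilic end. It reasoned that C6 would be the nucleophilic site of the alkene because the two alkyl groups should support positive character developing at C2. The forecaster pictured C6 engaging C5 early, with S3 closing onto C2 in the later part of the transition state. It argued that C2 would have to form a short bond to C5 on the substituted carbon at carbon path, and that the phenyl group on C5 would stand in its way. It judged that C2 would have room beside the large sulfur atom, where the forming bond should be long. The forecaster expected that the substituted carbon at sulfur path would have the lower barrier, and it guessed a size for the gap.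

Here the level is ωB97M-V/def2-TZVP//B3LYP-D3(BJ)/def2-SVP in the gas phase, energies are told in electronic energy and a barrier is measured from the separated molecules, save where something else is named. The blind forecast that the substituted carbon at sulfur path would have the lower barrier holds: the barrier in electronic energy above the separated molecules at ωB97M-V/def2-TZVP//B3LYP-D3(BJ)/def2-SVP in the gas phase on the substituted carbon at carbon path, 13.4 kcal/mol, is higher than that on the substituted carbon at sulfur path, 11.2 kcal/mol. As to the size of the separation, the blind forecast of 3.5 kcal/mol for the gap by which the substituted carbon at sulfur path would lie below the other, both barriers taken in electronic energy above the separated molecules at ωB97M-V/def2-TZVP//B3LYP-D3(BJ)/def2-SVP in the gas phase, came out 1.3 kcal/mol too large, which counts as a hit.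

The next matter is the state of the forming bonds at each saddle point. By bond order is meant the Wiberg bond order in the IAO basis, by charge the IAO charge, at B3LYP-D3(BJ)/def2-SVP. The transition state is early in both paths. S3-C2 has covered 23% of the way to its product bond order at the transition state of the substituted carbon at sulfur path, and C5-C6 has covered 29% of the way to its product bond order. For the rival pair of bonds, C5-C2 has covered 30% of the way to its product bond order at the transition state of the substituted carbon at carbon path, and S3-C6 has covered 33% of the way to its product bond order. At the transition state of the substituted carbon at carbon path, S3-C6 and C5-C2 are about equally far along.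

Now the two paths can be set side by side. The substituted carbon at sulfur path is favoured over the substituted carbon at carbon path, of the paths computed, and the barrier in electronic energy above the separated molecules at ωB97M-V/def2-TZVP//B3LYP-D3(BJ)/def2-SVP in the gas phase of the substituted carbon at sulfur path lies 2.2 kcal/mol below that of the substituted carbon at carbon path. A second pair of barriers comes from the level of the geometries. The barrier in electronic energy above the separated molecules at B3LYP-D3(BJ)/def2-SVP in the gas phase on the substituted carbon at sulfur path, 6.0 kcal/mol, is lower than that on the substituted carbon at carbon path, 9.6 kcal/mol. The two products stand apart as well. The reaction energy in electronic energy between the separate, relaxed molecules of the two sides at ωB97M-V/def2-TZVP//B3LYP-D3(BJ)/def2-SVP in the gas phase on the substituted carbon at carbon path, -47.8 kcal/mol, is higher than that on the substituted carbon at sulfur path, -51.8 kcal/mol.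

The remaining question concerns the charges on the reacting atoms. The optimised structures show C5 with a charge of 0.11 e at the transition state of the substituted carbon at sulfur path, C2 with a charge of 0.06 e and C6 with a charge of -0.33 e. Next come C5 with a charge of 0.09 e at the transition state of the substituted carbon at carbon path, C2 with a charge of 0.00 e and C6 with a charge of -0.29 e. The charge on S3 at the transition state of the substituted carbon at sulfur path, -0.01 e, is more negative than that at the transition state of the substituted carbon at carbon path, 0.05 e. Does the charge on S3 at the transition state go along with the barrier here? In this pair the lower barrier in electronic energy above the separated molecules at ωB97M-V/def2-TZVP//B3LYP-D3(BJ)/def2-SVP in the gas phase goes with the more negative charge on S3 at the transition state.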